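A: Here is the step as drawn: `[CH2:4]=[CH:3]CN(c1n(nc([c:8]1)C(C)(C)C)C(C)(C)C)C(=O)Nc1cc(cc(C(F)(F)F)c1)C(F)(F)F>>CC(C)(c1[c:8]2c(N(C(=O)Nc3cc(C(F)(F)F)cc(c3)C(F)(F)F)C[CH:3][CH2:4]2)n(C(C)(C)C)n1)C` C8 is the pyrazole ring carbon with the open valence. One neighbour of C8 carries a tert-butyl group; the other carries the nitrogen with the allyl group. That nitrogen also bears a carbonyl group, whose second nitrogen holds an aryl ring with two trifluoromethyl groups.

B: And the allyl group?

A: Its terminal carbon is C4, double-bonded to C3, and C3 is joined to the methylene group on the nitrogen.

B: Which bonds change?

A: C4-C8 forms, and C4-C3 becomes a single bond. Nothing breaks as drawn, and in the product the open valence sits on C3. What happens here is an attack of an aryl radical on an allyl group that makes a six-membered ring.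

B: How far apart are C4 and C8 in the transition state, and how long is the alkene bond there?

A: The optimised structure shows C4-C8 of length 2.34 Å at the saddle point and C4-C3 measuring 1.35 Å at the saddle.

B: What does C4-C3 measure on either side of it?

A: For comparison, the computation gives C4-C3 measuring 1.32 Å at the path's start and C4-C3 measuring 1.50 Å at the product end of the path. The new bond appears with C4-C8 at 1.50 Å at the product end of the path.

B: How high does the barrier lie?

A: On the energies, the zero is the minimum at the start of the path, with gas-phase electronic energy. Both energies and geometries are those of OrbMol v2 (a neural network potential). The ring closure has a 4.9 kcal/mol barrier. The path was followed from a single initial conformer.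

B: And where does the step finish?

A: The calculation places it at a -42.4 kcal/mol reaction energy, between the two end minima. The potential approximates ωB97M-V with def2-TZVPD.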